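`C[C:7]1(C)[C:1](=O)[O:9]C[C:5]1=O`

At the saddle point of this step the bonds change in a ring of four atoms, C1, C7, C5 and O9, all of them marked in the reaction `C[C:7]1(C)[C:1](=O)[O:9]C[C:5]1=O>>C[C:7](C)=[C:1]=O.O=[C:5]1C[O:9]1`. In this step, as in every member of its class, a carbon-oxygen bond forms, a carbon-carbon bond breaks, a carbon-oxygen bond breaks and a carbon-carbon single bond becomes a double bond; the members are steps that start from one molecule, all from two public data sets and recomputed here. Of a structure only the changing bonds, and which of them have an atom in common, decide on membership; 10 non-hydrogen atoms is the largest member's size. The reactant `C[C:7]1(C)[C:5](=O)C[O:9][C:1]1=O` is a five-membered lactone that also carries a ketone group. C7 bears two methyl groups and stands between two carbonyl carbons: C1, the carbonyl carbon of the lactone, and C5, the ketone carbon. O9 is the ring oxygen, bonded to C1 and to a methylene carbon, and this methylene carbon is bonded to C5. Two ring bonds break, C7-C5 and C1-O9, and the ring is cut into two fragments. C5-O9 forms between the ketone carbon and the ring oxygen, and C7-C1 rises to a double bond. One fragment is the ketene `C[C:7](C)=[C:1]=O`, in which C1 now bears two double bonds, one to C7 and one to its oxygen, and C7 bears its two methyl groups and the double bond to C1. The other fragment is the three-membered lactone `O=[C:5]1C[O:9]1`, whose new ring consists of C5, O9 and the methylene carbon, with C5 now bonded to O9 as well as to its carbonyl oxygen. The two barriers are taken from the minimum at the reactant end of the path; one level serves throughout, B3LYP-D3(BJ)/def2-SVP, for geometries and harmonic frequencies too; free energies are for an ideal gas at 1 atm, 298.15 K; in this class one molecule passes through the saddle point. A free energy of activation holds more than the electronic barrier: the changes in zero-point energy and thermal enthalpy, and the entropy change times minus the temperature. This step's barrier goes from 90.4 kcal/mol in electronic energy to 86.7 kcal/mol in free energy: by -3.7 kcal/mol. One molecule keeps its translation and nearly all its rotation: the entropy term alone comes to -0.8 kcal/mol. In the 325 steps counted for this class the median correction is -2.8 kcal/mol, four in five from -4.6 kcal/mol to -1.5 kcal/mol; this step's correction lies inside that range. An estimate for a further step of the class: its electronic barrier with 2.8 kcal/mol taken off, give or take 1.8 kcal/mol; at least four counted steps in five bear that out. 90.4 kcal/mol less 2.8 kcal/mol leaves 87.6 kcal/mol; computed: 86.7 kcal/mol; the gap, 0.9 kcal/mol, lies inside the margin.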